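In the reaction `N#C[C:8]1=[C:4](C#N)[C@:10]2(c3ccccc3)[CH:11]=[CH:3][C@H:2]1[CH2:1][CH2:7]2>>N#C[c:8]1[c:4](C#N)[c:10](-c2ccccc2)[cH:11][cH:3][cH:2]1.[CH2:1]=[CH2:7]`, a phenyl group sits on the reacting atom C10, a cyano group on its neighbour C4, and another cyano group on C8, the neighbour of the reacting atom C2. As drawn, from left to right, this step is a retro-Diels-Alder loss of an alkene from a bicyclooctadiene to an arene. The reactant `N#C[C:8]1=[C:4](C#N)[C@:10]2(c3ccccc3)[CH:11]=[CH:3][C@H:2]1[CH2:1][CH2:7]2` is bicyclic: C10 and C2 are its bridgeheads, and three two-carbon bridges join them. One bridge is the double bond C4-C8, which carries both cyano groups. Another is the double bond C3-C11, with one hydrogen on each of its carbons, C11 bonded to C10 and C3 bonded to C2. The third is the saturated link C1-C7, made of two methylene carbons, with C7 bonded to C10 and C1 bonded to C2. The bridgehead C2 carries one hydrogen, and C10 carries none. The product side holds two separate molecules, the arene `N#C[c:8]1[cH:2][cH:3][cH:11][c:10](-c2ccccc2)[c:4]1C#N` and ethene `[CH2:1]=[CH2:7]`. C10-C7 and C2-C1 break, and these two bonds are the whole link between the two product molecules in the reactant. C1-C7 rises to a double bond, and the two methylene carbons leave as ethene. C10-C4, C10-C11, C8-C2 and C2-C3 gain double-bond character in the new arene ring, and C4-C8 and C3-C11, drawn double in the reactant, become bonds of that same ring. On the product side, C10 has its phenyl group and two ring neighbours, and C2 has its hydrogen and two ring neighbours.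
The energies are electronic, in the gas phase; reaction energies are differences between the separate, relaxed molecules of the two sides; the two levels differ in how the energy is computed, not in the structures: the geometries are those of B3LYP-D3(BJ)/def2-SVP. This step's reaction energy is -0.5 kcal/mol at M06-2X/def2-TZVP and 3.1 kcal/mol at ωB97M-V/def2-TZVP: the reaction energy shifts by +3.6 kcal/mol; the reaction energy's sign turns between the two levels. Over 149 counted steps of this class, the same change of level shifts the reaction energy by +3.3 kcal/mol in the median, by +2.9 kcal/mol to +3.8 kcal/mol in eight of ten; this step, one of those counted, lies inside that span. For a further step in this class, its reaction energy at M06-2X/def2-TZVP plus 3.3 kcal/mol stands for the one at ωB97M-V/def2-TZVP, with a margin of 0.5 kcal/mol, as far as that span reaches from the median; such a margin covers the move from one level to the other and says nothing of the error left at the second. Applied to this step, the rule turns -0.5 kcal/mol into 2.8 kcal/mol (plus 3.3 kcal/mol), against 3.1 kcal/mol at ωB97M-V/def2-TZVP, 0.3 kcal/mol away, inside the margin.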